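How high is the barrier to turning this amide about its carbon-nitrogen bond? Turn to the drawing: `C1C[C@H](NCc2cc3c(cn2)OCCO3)CC[C@@:4]1([OH:8])[C:5](=[O:6])[NH:7][c:3]1c2c(ccc1)ccc([n:1]2)C#N`. Nitrogen N7 carries H7 and joins C3 of a quinoline ring, whose ring nitrogen is N1; carbonyl carbon C5 carries O6 and joins C4, a cyclohexane carbon that also holds hydroxyl oxygen O8. The moving part is C5-N7. No bond forms or breaks: this is a rotation about the bond from carbon to nitrogen of an N-aryl amide. The side of O6 is held by C3 in the starting form and by H7 in the final form. The neural network potential OrbMol v2 produced both geometries and energies.

Given the structures, the kind of step and a remark on the starting form, and no number, the forecaster judged that form strongly favoured, with the amide and quinoline ring lying nearly flat and H7 held in a pocket between N1 and O8 by two weak contacts, while the fully substituted C4 pointed away from the aryl ring. Turning about C5-N7, it reasoned, would break the amide resonance, pyramidalise N7 in the transition structure and stretch the axis from a normal amide length towards a single bond. It took the usual gas-phase cost for a secondary amide as its base and trimmed that a little, as the aryl group already competes for the nitrogen lone pair. It then added to the figure, as the contacts holding the start would be partly lost on the way up and the crowded C4 had to pass the aryl group. For the end it pictured C3 on the same side as C4, which would force the quinoline out of the amide plane to avoid the tertiary carbon and its ring, at a cost in conjugation and in the contact between H7 and N1. H7 would also leave O8, although the hydroxyl could partly make up for this by turning to donate to O6. An ordinary anilide pays little for this change, the forecaster noted, but the lost contacts and the bulk led it to a clearly larger gap here.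

Barriers count from the starting form, in gas-phase electronic energy, if nothing else is said. The computation returns a barrier of 18.2 kcal/mol in electronic energy. The path began from one starting conformer. The guess for the barrier in electronic energy, 19.0 kcal/mol, ended up 0.8 kcal/mol too high. Thermal treatment of the same points gives 18.1 kcal/mol as the free energy of activation at 298 K and one atmosphere (low modes treated after Grimme). OrbMol v2 mimics ωB97M-V with def2-TZVPD.

The geometry of the path comes next. C5-N7 goes from 1.36 Å in the starting form to 1.44 Å at the top of the barrier and to 1.37 Å in the final form. The forecast of 1.43 Å for the axis at the transition state ended up 0.01 Å too short. The total of the bond angles around N7 goes from 360° in the starting form to about 340° at the top of the barrier and to 358° in the final form. At the top of the barrier C5-O6 reads 1.20 Å; it is 1.22 Å in the starting form and 1.21 Å in the final form. C5-C4 is 1.53 Å at all three points. At the top of the barrier both groups on N7 lean away from O6, one on each face of the carbonyl plane. At the top of the barrier the torsion angle O6-C5-N7-H7 comes to 108°; it is about 180° in the starting form and about 15° in the final form. The torsion O6-C5-N7-C3 reads -124° at the top of the barrier, against about 0° in the starting form and about 175° in the final form.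

The contacts of H7 come next. The contact H7···O8 reads 2.7 Å at the top of the barrier, against 2.0 Å in the starting form and 3.7 Å in the final form. The distance H7···N1 stands at 2.2 Å at the top of the barrier, against 2.2 Å in the starting form and 3.0 Å in the final form. C3-N7 turns as well on the way, and the group joined through C5-C4 turns as well. Only one of the two ways over the top was followed.

The end of the path remains. The end lies 12.4 kcal/mol above the start in electronic energy, which leaves a barrier of 5.8 kcal/mol in electronic energy for the way back. In free energy at 298 K, the end minus the start is 11.8 kcal/mol. On end minus start in electronic energy the forecaster said 7.5 kcal/mol, which is 4.9 kcal/mol too low.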